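In `C[C:6](=O)[N:9](C)/[C:3](C)=[N:2]/c1ccccc1>>C[C:6](=O)[N:2](c1ccccc1)/[C:3](C)=[N:9]/C`, the bond to be made is C6-N2 and the bond to be broken is C6-N9. The step drawn here, read from left to right, is a 1,3-shift of an acyl group between the two nitrogens of an amidine. The reactant has C3 as its amidine carbon, and C3 carries a methyl group. N9 is joined to C3 by a single bond and bears a methyl group and an acetyl group, with C6 as the carbonyl carbon of that acetyl group. N2 is joined to C3 by a double bond and bears a phenyl ring. C6 carries a methyl group and a carbonyl oxygen. N9 and N2 are both attached to C3, so C6 reaches its new partner across that carbon. N9-C3 rises to a double bond, and C3-N2 drops to a single bond. The product is again an amidine, with N2 bearing both the acetyl group and the phenyl ring, and N9 bearing a methyl group alone. Every barrier is taken from the reactant at its lowest located minimum; the structures are the gas-phase ones throughout, and a solvent model is laid on them in single-point calculations; the barriers told here are electronic energies, all at B3LYP-D3(BJ)/def2-SVP. This step's barrier stands at 31.6 kcal/mol in the gas phase and at 27.7 kcal/mol in a conductor-like polarizable continuum model of acetonitrile; the shift with the change of medium is -3.9 kcal/mol. Taking the 86 counted steps of the class together, the median of the shifts is -2.1 kcal/mol, and -3.8 kcal/mol to -0.8 kcal/mol is the span of eight in ten; this step, itself counted, lies below that span. If a further step of this class is in question, the barrier in the gas phase less 2.1 kcal/mol serves as the estimate of the one in the conductor-like model of acetonitrile; that estimate has a margin of 1.7 kcal/mol, the span's greatest distance from the median; the margin is as wide as the shift scatters in the class and says nothing of a model's accuracy; at 1.7 kcal/mol the margin is over half of the median's 2.1 kcal/mol: the rule says which way the barrier shifts rather than how far. With this step's own numbers the rule reads 31.6 kcal/mol less 2.1 kcal/mol, or 29.5 kcal/mol, beside 27.7 kcal/mol computed in the conductor-like model of acetonitrile, a distance of 1.8 kcal/mol, outside the margin; had nothing been taken off, 3.9 kcal/mol would lie between the two.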